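The question is which atoms of the two molecules drawn here become bonded, which bonds are lost, and what stands at each reacting atom. One molecule, `C/[N:4]=[N+:2](\C)[N-:9]C(=O)C(F)(F)F`, is a chain of three nitrogens with N2 in the middle: N4 at one end bears a methyl group and is joined to N2 by a double bond, N2 bears another methyl group and a formal positive charge, and N9 at the other end is joined to N2 by a single bond and bears a formal negative charge and a trifluoroacetyl group. The other molecule, `CO/[CH:7]=[CH:1]/C`, is an alkene whose double bond joins C7 and C1; C7 bears a methoxy group and one hydrogen, and C1 bears a methyl group and one hydrogen. The product side holds one molecule, `CO[C@H:7]1[N:4](C)[N:2](C)[N:9](C(=O)C(F)(F)F)[C@@H:1]1C`. The step drawn here, read from left to right, is a 1,3-dipolar cycloaddition of an azimine to an alkene. The azimine reacts through its two end atoms, N4 and N9, and the alkene through C7 and C1. Two bonds are new on the product side: N4-C7 forms at the carbon with the methoxy group, and N9-C1 forms at the carbon with the methyl group. N4-N2 drops to a single bond, and C7-C1 drops to a single bond. The new bonds close a five-membered ring that runs C7, N4, N2, N9, C1 and back to C7, with three nitrogens in a row and two carbons. The formal charges on N2 and N9 are gone, and the product is drawn with none. C7 and C1 are drawn as stereocentres in the product, each with a defined configuration. The energies are electronic, in the gas phase; the geometries come from B3LYP-D3(BJ)/def2-SVP and stay the same at both levels; each reaction energy is taken between the separate, relaxed molecules of the two sides. At B3LYP-D3(BJ)/def2-SVP this step's reaction energy is -45.6 kcal/mol; at B3LYP-D3(BJ)/def2-TZVP it is -34.1 kcal/mol, a shift of +11.5 kcal/mol. Within the class, over 232 counted steps, shifts run from +8.5 kcal/mol to +11.5 kcal/mol in eight cases of ten, with a median of +10.0 kcal/mol; this step, one of those counted, lies at the upper end of that span. For a further step in this class, its reaction energy at B3LYP-D3(BJ)/def2-SVP plus 10.0 kcal/mol stands for the one at B3LYP-D3(BJ)/def2-TZVP, with a margin of 1.5 kcal/mol (how far that span reaches from its median); the margin is on the shift between the two levels alone, not on how accurate either level is. On this step: -45.6 kcal/mol plus 10.0 kcal/mol gives -35.6 kcal/mol; the value computed at B3LYP-D3(BJ)/def2-TZVP is -34.1 kcal/mol, a gap of 1.5 kcal/mol, inside the margin. On the same geometries the more reliable ωB97M-V/def2-TZVP gives this step a reaction energy of -46.9 kcal/mol.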